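The forecaster thought the six-membered ring would be the part to watch. The step as drawn is `O=c1o[cH:8][cH:2][cH:6][cH:9]1.FC(F)(F)[CH:5]=[CH2:4]>>O=C1O[C@@H:8]2[CH:2]=[CH:6][C@H:9]1[C@@H:5](C(F)(F)F)[CH2:4]2`. As drawn, from left to right, this step is a Diels-Alder reaction of a 2-pyrone with an alkene. Partner A is `O=c1[cH:9][cH:6][cH:2][cH:8]o1`, which bears C2, C6, C8 and C9, and partner B is `[CH2:4]=[CH:5]C(F)(F)F`, which bears C4 and C5.

Partner A is a ring of six atoms: the carbonyl carbon, the ring oxygen, C8, C2, C6 and C9 in turn. C8 stands beside the ring oxygen, and C9 stands beside the carbonyl carbon. Partner B is a two-carbon alkene: C5 carries the trifluoromethyl group, and C4 is a bare methylene end. In the product C9 is joined to C5 and C8 is joined to C4, so two bonds form and a ring of six carbons closes. The carbonyl carbon and the ring oxygen remain as a bridge between C8 and C9, and the drawn double bond now stands between C2 and C6, while C5-C4, C9-C6 and C2-C8 drop to single bonds.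

The forecaster mistakenly reasoned that C8 would be the more nucleophilic end, with the ring oxygen pushing electron density into it; in fact that oxygen's donation makes the far end, C9, the more nucleophilic one. It reasoned, also mistakenly, that C9 would be electron-poor beside the carbonyl, which in fact makes C8 the electron-poor end. The forecaster judged C4 to be open and easy to approach, and it judged C5 a poor site with its strongly withdrawing group. From that pairing the forecaster concluded that C8-C4 would be the shorter forming bond at the transition state, and it expected C9-C5 to be noticeably longer. The forecaster pictured both bonds as still long at that point. It concluded that the transition state would be central, roughly midway along the path. The forecaster argued that neither partner would be strongly activated. It argued that the trifluoromethyl group would add little to the orbital matching. It reasoned that partner A would have to give up the partly delocalized character of its ring. The barrier should be on the high side, above that of an activated pair.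

The calculation locates a saddle point with a single imaginary frequency of 495i cm-1. The path runs in one stage. The optimised structure has C9-C5 at 2.29 Å at the transition state. The forecast of 2.38 Å for C9-C5 proved 0.09 Å too long, which counts as a hit. The other new bond appears as C8-C4 at 2.13 Å. The forecast of 2.15 Å for C8-C4 proved 0.02 Å too long, which counts as a hit. In the finished product the two stand as C9-C5 at 1.56 Å at the product end of the path and C8-C4 at 1.54 Å.

How far have the bonds come at the saddle point? The charges are IAO charges and the bond orders are of Wiberg's kind, in the IAO basis, at B3LYP-D3(BJ)/def2-SVP. The structure carries C9-C5 with a bond order of 0.34 at the transition state and C8-C4 with a bond order of 0.42. Inside the ring of partner A stand C6-C2 with a bond order of 1.47, C9-C6 with a bond order of 1.38 and C2-C8 with a bond order of 1.34. The alkene bond is C5-C4 with a bond order of 1.47. C9-C5 stands at 35% of its change in bond order, and C8-C4 stands at 42% of its change in bond order. On average the two forming bonds stand at 39% of their change in bond order. Beside this stands a synchronicity of 0.91 at the transition state. The blind forecast that the transition state would be central does not hold: the saddle point is early. Charge moves as well: partner A has given up 0.04 e of charge at the transition state, and partner B has taken up 0.04 e of charge at the transition state.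

The energy of the step comes next. Unless the sentence names something else, read every energy as electronic energy at ωB97M-V/def2-TZVP on geometries from B3LYP-D3(BJ)/def2-SVP in the gas phase and every barrier as measured from the separated molecules. For the step as a whole the calculation has a reaction energy of -32.7 kcal/mol at ωB97M-V/def2-TZVP//B3LYP-D3(BJ)/def2-SVP in the gas phase, in electronic energy, between the separate, relaxed molecules of the two sides. On the orbital side, the calculation places the HOMO of partner A at -6.7 eV at B3LYP-D3(BJ)/def2-SVP and the LUMO of partner A at -1.9 eV at B3LYP-D3(BJ)/def2-SVP. The alkene has the HOMO of partner B at -8.4 eV at B3LYP-D3(BJ)/def2-SVP and the LUMO of partner B at -0.9 eV at B3LYP-D3(BJ)/def2-SVP. The gap from the HOMO of partner A to the LUMO of partner B at B3LYP-D3(BJ)/def2-SVP, 5.9 eV, is smaller than the gap from the HOMO of partner B to the LUMO of partner A at B3LYP-D3(BJ)/def2-SVP, 6.5 eV. Reshaping the molecules costs 20.8 kcal/mol of electronic energy to distort partner A into its transition-state shape at B3LYP-D3(BJ)/def2-SVP in the gas phase. The other side of the reaction asks for 12.5 kcal/mol of electronic energy to distort partner B into its transition-state shape at B3LYP-D3(BJ)/def2-SVP in the gas phase. Set against these stands an electronic interaction energy of -19.0 kcal/mol between the two distorted partners at the transition state at B3LYP-D3(BJ)/def2-SVP in the gas phase. The climb itself first appears as a barrier of 14.4 kcal/mol at B3LYP-D3(BJ)/def2-SVP in the gas phase, in electronic energy, above the separated molecules. The last figure for the climb is a barrier of 19.3 kcal/mol at ωB97M-V/def2-TZVP//B3LYP-D3(BJ)/def2-SVP in the gas phase, in electronic energy, above the separated molecules. The blind forecast of 26.0 kcal/mol for the barrier in electronic energy above the separated molecules at ωB97M-V/def2-TZVP//B3LYP-D3(BJ)/def2-SVP in the gas phase proved 6.7 kcal/mol too high.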